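`C[N+:8](=[CH2:7])[N-:1]C(=O)C(F)(F)F.C1CC1[CH:5]=[CH2:3]>>C[N:8]1[CH2:7][CH2:3][C@H:5](C2CC2)[N:1]1C(=O)C(F)(F)F`

`C[N+:8](=[CH2:7])[N-:1]C(=O)C(F)(F)F.C=CC[CH:5]=[CH2:3]>>C=CC[C@@H:5]1[N:1](C(=O)C(F)(F)F)[N:8](C)[CH2:7][CH2:3]1`

The pair shown is made of two reactions of a single class: each time, from left to right as drawn, a 1,3-dipolar cycloaddition of an azomethine imine to an alkene.

Same in both: the left-hand side holds one azomethine imine, with a methyl group on N8, a trifluoroacetyl group on N1 and the methylene end C7 double-bonded to N8. N8 carries the formal plus and N1 the formal minus. Its partner on the left is a terminal alkene, with C3 as the methylene end and C5 as the carbon bearing the group: a cyclopropyl group in the cyclopropyl member, an allyl group in the allyl member.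

The right-hand side of each is one neutral molecule with a five-membered ring of two nitrogens and three carbons. Going round that ring: N1, N8, C7, C3, C5, back to N1.

New on the right, in both members: C7-C3 forms and N1-C5 forms. C7-N8 drops to a single bond, and C3-C5 drops to a single bond. The formal charges on N8 and N1 are gone.

The one changed group sits on C5, an atom whose bonds change. On the left C5 is an alkene carbon; on the right it is a ring carbon bonded to N1 and C3, still bearing the group. The cyclopropyl group is a three-membered ring of carbons, attached through one of them. The allyl group is attached through its methylene carbon, which stands between C5 and that group's double bond.

Structures are not part of the comparison: reactants and products are the gas-phase ones in both media; two reaction energies within 1.0 kcal/mol of each other are too close to call; otherwise the more negative one is named as the lower; right-hand side less left-hand side, taken between the separate, relaxed molecules of the two sides: that is either member's reaction energy; what is compared throughout is the electronic reaction energy at B3LYP-D3(BJ)/def2-SVP.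

For the reaction energy in the gas phase the calculation returns -44.9 kcal/mol for the cyclopropyl member and -48.4 kcal/mol for the allyl member; the difference comes to 3.5 kcal/mol, and the lower value belongs to the allyl member.

In a conductor-like polarizable continuum model of toluene the cyclopropyl member shows a reaction energy of -42.6 kcal/mol, the allyl member one of -46.0 kcal/mol: the allyl member is lower in reaction energy by 3.4 kcal/mol.

On paper, the allyl member's reaction forwards and the cyclopropyl member's backwards add up to an exchange, whose energy is the allyl member's reaction energy less the cyclopropyl member's.

The shifts from the gas phase to the conductor-like model of toluene are +2.3 kcal/mol (the cyclopropyl member) and +2.4 kcal/mol (the allyl member): the difference goes from -3.5 kcal/mol to -3.4 kcal/mol, a change of 0.1 kcal/mol.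

Within the class (288 counted pairs from 303 reactions), the median sizes are 2.9 kcal/mol for the shift of a reaction energy and 0.4 kcal/mol for the change of a difference; in eight pairs out of ten the change stays at 0.8 kcal/mol or less; a lower member can be named in the gas phase in 200 pairs: in the conductor-like model of toluene the same member is lower in 184, the other in none, and the call is too close in 16; this pair was itself counted for the class.

Looking ahead to the next pair of this class, take the difference in the conductor-like model of toluene to be its value in the gas phase: within 0.8 kcal/mol of that value eight times out of ten; the ranking is kept in 184 of 200 ranked pairs; one reaction energy alone shifts by 2.9 kcal/mol in the median, at least double the 0.4 kcal/mol of a difference; what is measured is the change of medium, not the error of the continuum model.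

In this pair the difference changes by 0.1 kcal/mol, within the rule's 0.8 kcal/mol; the ranking is the same both times: the allyl member lies lower in the gas phase and in the conductor-like model of toluene.

How often such an estimate holds was counted on some computed cases of the class; for further cases it may hold less often.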